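`CC[C@@:7]1(c2ccccc2OC)[CH2:3][C:4](=O)[O:9]1>>CC[C:7](c1ccccc1OC)=[O:9].O=[C:4]=[CH2:3]`

`CC[C@@:7]1(C2CCC2)[CH2:3][C:4](=O)[O:9]1>>CC[C:7](C1CCC1)=[O:9].O=[C:4]=[CH2:3]`

Each of the two reactions drawn here, read from left to right, is a [2+2] cycloreversion of a beta-lactone to a ketene and a carbonyl compound.

A single group differs between the two structures: the 2-methoxyphenyl member carries a 2-methoxyphenyl ring on C7, where the cyclobutyl member carries a cyclobutyl ring. Each reactant is a four-membered lactone whose ring runs through C7, the methylene carbon C3, the carbonyl carbon C4 and the ring oxygen O9. C7 is a stereocentre and bears an ethyl group in both members. In the 2-methoxyphenyl member, the ring on C7 is a benzene ring with a methoxy group on the carbon next to the point of attachment; in the cyclobutyl member, it is a saturated ring of four carbons. The changes at the reacting atoms are the same in the two members. The C3-C7 bond breaks and the O9-C4 bond breaks, and the lactone ring comes apart into two molecules. No bond forms between atoms that start unbonded. C3-C4 rises to a double bond, and C7-O9 rises to a double bond. The varied group sits directly on C7, an atom that loses a bond in the reaction. The fragment of C3 and C4 keeps the carbonyl oxygen and is ketene, `C=C=O`, in both members. The fragment of C7 and O9 is a ketone that keeps the ethyl group and the varied group: `CCC(=O)c1ccccc1OC` from the 2-methoxyphenyl member and `CCC(=O)C1CCC1` from the cyclobutyl member.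

The barriers are given at B3LYP-D3(BJ)/def2-SVP, in the gas phase, all of them; no structure is optimised anew for the other kind of energy: geometries and harmonic frequencies are those of B3LYP-D3(BJ)/def2-SVP; gaps of 1.0 kcal/mol or less are left uncalled; either member's barrier starts from the reactant at its lowest located minimum; the free energies are for 298.15 K, each molecule taken as an ideal gas at 1 atm. The 2-methoxyphenyl member's barrier stands at 48.5 kcal/mol and the cyclobutyl member's at 50.4 kcal/mol in electronic energy; the 2-methoxyphenyl member's is the lower by 1.9 kcal/mol. In free energy one finds a barrier of 46.0 kcal/mol for the 2-methoxyphenyl member and of 46.6 kcal/mol for the cyclobutyl member, a gap of 0.6 kcal/mol: too close to call. Going from electronic energy to free energy, the barrier of the 2-methoxyphenyl member moves by -2.5 kcal/mol, that of the cyclobutyl member by -3.8 kcal/mol; the gap between the two, counted as the cyclobutyl member's barrier less the 2-methoxyphenyl member's, changes from +1.9 kcal/mol to +0.6 kcal/mol, by 1.3 kcal/mol. With 170 pairs of 138 reactions of this class counted, a gap moves by 0.5 kcal/mol in the median where a barrier moves by 3.4 kcal/mol (sizes alone), and by 0.8 kcal/mol or less in eight pairs of ten; 129 of the pairs have a gap that is called in electronic energy: in free energy the order is kept in 115 of these, turned round in none and too close to call in 14; this pair is one of those counted. Turning to a further pair of the class, the gap in free energy is usually found within 0.8 kcal/mol of the gap in electronic energy; a barrier by itself moves by 3.4 kcal/mol in the median, at least twice as far as a gap (0.5 kcal/mol); these numbers leave aside how near the harmonic treatment comes to the truth. This pair's gap moves by 1.3 kcal/mol, beyond the allowance of 0.8 kcal/mol; the order of the two is called in electronic energy and too close to call in free energy.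

How often such an estimate holds was counted on some computed cases of the class; for further cases it may hold less often.

With the geometries unchanged, a better level, ωB97M-V/def2-TZVP, gives electronic barriers of 56.2 kcal/mol for the 2-methoxyphenyl member and 55.1 kcal/mol for the cyclobutyl member. By those values the cyclobutyl member has the lower barrier, the reverse of the order found above. In free energy, by the same corrections as above, they become 53.7 kcal/mol for the 2-methoxyphenyl member and 51.3 kcal/mol for the cyclobutyl member, so there the cyclobutyl member has the lower barrier.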